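I begin with the drawing: `c1cc2OC(Cc2c(OCc2ccccc2)c1[C:3](=O)/[CH:9]=[CH:2]/c1c(cc(cc1)Cl)Cl)(C)C.O=C(C[S-:4])OC>>c1ccc(cc1)COc1c2CC(Oc2ccc1/[C:3]([O-])=[CH:9]\[C@@H:2](c1c(cc(Cl)cc1)Cl)[S:4]CC(=O)OC)(C)C`. C2 carries the phenyl ring with its two chlorines. C9 is its vinylic neighbour and bears one hydrogen. C3 is the carbonyl carbon, and it carries the aryl ring with the benzyloxy group in the ortho position. S4 holds the negative charge and sits on a methylene group next to the ester group.

The reaction is a conjugate addition of a thiolate to an unsaturated carbonyl compound. C2-S4 forms. C9-C2 turns into a single bond. C3-C9 becomes double, and the double bond from C3 to its oxygen becomes single. In the product the negative charge stands on the oxygen on C3.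

Now what the structures would suggest. The forecaster was given the drawings, the changing bonds, the method and the questions, and no number. The forecaster reasoned that the neighbouring ester group would lower the nucleophilicity of the thiolate a little. It thought that attack at C2 would sacrifice conjugation between the alkene and the dichlorophenyl ring. The forecaster argued that the ortho benzyloxy group would make the acceptor less electrophilic. It judged the step to be near thermoneutral. The forecaster expected a large and polarizable sulfur atom to give a flat energy surface. It expected C2-S4 in the transition structure to lie beyond its final length. A neural network potential named OrbMol v2 provided energies and geometries. The potential imitates ωB97M-V/def2-TZVPD. Geometries and energies both include a correction from a small network trained on related steps at the potential's target DFT level.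

I go to the saddle point. Charges and Wiberg bond orders come from GFN2-xTB. The transition state shows a C2-S4 separation of 2.27 Å. The guess of 2.40 Å for C2-S4 turned out 0.13 Å too long. The product structure has C2-S4 of length 1.89 Å at the end of the path.

Now three of the changing bonds at the transition state. I note a C2-S4 bond order of 0.43 in the transition structure, a C9-C2 bond order of 1.40 and a C3-C9 bond order of 1.25.

Which partner gives electrons? The thioglycolate thiolate has given up electron density at the saddle point, and the substrate has taken up electron density at the transition state.

Now the height of the step: barriers are counted from the two partners' complex, as gas-phase electronic energy. The computation returns a 5.5 kcal/mol barrier. The blind forecast of 7.0 kcal/mol for the barrier lay 1.5 kcal/mol too high. Just one starting arrangement and conformer of the partners was followed.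

Where does the step finish? I write down an energy change of 2.3 kcal/mol between the two end minima. The saddle point lies below the separated partners.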